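The forecaster thought at once of the six-membered ring and of what the step would do to it. The step as drawn is `CN(C)C(=O)[c:11]1[c:4]([O:10][CH2:8][CH:12]=[CH2:6])[cH:3][cH:9][cH:7][cH:2]1>>CN(C)C(=O)[C:11]1=[CH:2][CH:7]=[CH:9][C@@H:3]([CH2:6][CH:12]=[CH2:8])[C:4]1=[O:10]`. As drawn, from left to right, this step is a Claisen-type [3,3]-sigmatropic rearrangement of an allyl vinyl or allyl aryl ether, sulfide or amine. On the left the ring is a benzene ring, and O10 links its carbon C4 to the methylene carbon C8 of the allyl group. The chain runs on through C12 to the terminal alkene carbon C6. C4 has C11 and C3 as ring neighbours; C11 bears the dimethylamide group and C3 bears a hydrogen. On the right the ring holds a ketone: C4 bears O10 as the carbonyl oxygen, C3 bears the allyl chain through C6, and double bonds stand at C2-C11 and C9-C7. So C3-C6 forms and O10-C8 breaks. In the same step C4-O10 rises to a double bond, C8-C12 rises to a double bond, and C12-C6 drops to a single bond.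

The forecaster reasoned that the loss of the benzene ring would make the step uphill. It expected the transition state to carry a good share of that loss, and that share should raise the barrier. The forecaster judged that the dimethylamide group should trim the barrier by stabilising the developing enone. It reasoned that the transition state should be pulled toward the product side, but it concluded that the bonding progress would be central. The forecaster pictured both partial bonds as long at the transition state. It expected O10-C8 to stretch beyond C3-C6, because the phenoxide-like fragment should be a good leaving partner. The forecaster concluded with a value for the barrier and a distance for each of the two bonds.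

The calculation locates a saddle point of the chair shape with a single imaginary frequency of 339i cm-1. The new bond closes at the end of the path, with a C3-C6 distance of 1.58 Å at the product end of the path. The optimised saddle point has a C3-C6 distance of 2.23 Å at the transition state, and the forecast of 2.15 Å for C3-C6 turned out 0.08 Å too short, which counts as a hit. The bond that breaks starts from an O10-C8 distance of 1.44 Å at the reactant end of the path and stands at the saddle point with an O10-C8 distance of 2.20 Å at the transition state. The forecast of 2.20 Å for O10-C8 turned out exactly right, which counts as a hit.

Energies come next. The setting, unless another is named: free energy (harmonic, 1 M), ωB97M-V/def2-TZVP//B3LYP-D3(BJ)/def2-SVP, the gas phase, with a barrier measured from the minimum at the reactant end of the path. The step carries a 9.2 kcal/mol reaction energy at ωB97M-V/def2-TZVP//B3LYP-D3(BJ)/def2-SVP in the gas phase, in free energy (harmonic, 1 M), between the minima at the two ends of the path. Continuum media enter at this point. Going from the gas phase to the SMD (solvation model based on density) continuum model of acetonitrile at B3LYP-D3(BJ)/def2-SVP, in electronic energy, moves the barrier, counted from the reactant at its lowest located minimum, by 0.2 kcal/mol: the two values count as about the same. Going from the gas phase to the SMD (solvation model based on density) continuum model of toluene at B3LYP-D3(BJ)/def2-SVP, in electronic energy, moves the barrier, counted from the reactant at its lowest located minimum, by 0.1 kcal/mol: the two values count as about the same. For the climb itself, on the geometries optimised at B3LYP-D3(BJ)/def2-SVP, the saddle point's and those of the minima on both sides, the barrier in free energy (harmonic, 1 M) above the minimum at the reactant end of the path in the gas phase comes to 30.0 kcal/mol at B3LYP-D3(BJ)/def2-SVP, 28.7 kcal/mol at B3LYP-D3(BJ)/6-31G(d), 38.2 kcal/mol at M06-2X/6-31G(d), 31.2 kcal/mol at PBE0-D3(BJ)/def2-TZVP and 36.1 kcal/mol at ωB97M-V/def2-TZVP. The blind forecast of 32.0 kcal/mol for the barrier in free energy (harmonic, 1 M) above the minimum at the reactant end of the path at ωB97M-V/def2-TZVP//B3LYP-D3(BJ)/def2-SVP in the gas phase turned out 4.1 kcal/mol too low.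

The remaining question is how far each bond has come at the saddle point. The bond orders are of Wiberg's kind, in the IAO basis and the charges are IAO charges, at B3LYP-D3(BJ)/def2-SVP. The two bonds in play show a C3-C6 bond order of 0.35 at the transition state and an O10-C8 bond order of 0.26. Around the reacting ring the structure has a C4-O10 bond order of 1.46, a C8-C12 bond order of 1.53 and a C12-C6 bond order of 1.42. Inside the six-membered carbon ring it has a C3-C4 bond order of 1.18, a C4-C11 bond order of 1.15 and a C2-C11 bond order of 1.56. On the oxygen atom the calculation has a charge of -0.37 e on O10 at the reactant end of the path, set beside a charge of -0.47 e on O10 at the transition state. C3-C6 has made 39% of its change in bond order, and O10-C8 has made 72% of its change in bond order. At the transition state, O10-C8 is further along than C3-C6. Along the path the bonds change in one stage, and along the path C3-C6 lags behind O10-C8. In the motion across the saddle point, of the stretching of the two forming and breaking bonds in the imaginary mode, C3-C6 makes up 54%. On average the two forming and breaking bonds stand at 55% of their change in bond order at the transition state, with a synchronicity of 0.70 at the transition state. The blind forecast that the transition state would be central holds: this is a central transition state.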